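`[CH:7]#[N+:5][CH2-:9].N#CC[CH:2]=[CH2:1]>>N#CC[C@H:2]1[CH:7]=[N:5][CH2:9][CH2:1]1`

`[CH:7]#[N+:5][CH2-:9].O=C(C(F)(F)F)[CH:2]=[CH2:1]>>O=C(C(F)(F)F)[C@@H:2]1[CH:7]=[N:5][CH2:9][CH2:1]1`

The pair shown is made of two reactions of a single class: each time, from left to right as drawn, a 1,3-dipolar cycloaddition of a nitrile ylide to an alkene.

The cyanomethyl member and the trifluoroacetyl member share one left-hand molecule, the nitrile ylide `[CH:7]#[N+:5][CH2-:9]`. In it, C7 is joined to N5 by a triple bond, and N5, with a formal positive charge, is joined to the methylene carbon C9, which has a formal negative charge. The other left-hand molecule has the double bond C2-C1: it is `[CH2:1]=[CH:2]CC#N` in the cyanomethyl member and `[CH2:1]=[CH:2]C(=O)C(F)(F)F` in the trifluoroacetyl member. The right-hand side of each reaction is one neutral molecule with a five-membered ring, `N#CC[C@H:2]1[CH:7]=[N:5][CH2:9][CH2:1]1` in the cyanomethyl member and `O=C([C@@H:2]1[CH:7]=[N:5][CH2:9][CH2:1]1)C(F)(F)F` in the trifluoroacetyl member. Its ring atoms run C2, C7, N5, C9, C1. In both reactions, the new bonds are C7-C2 and C9-C1. C2-C1 drops to a single bond, the triple bond from C7 to N5 is a double bond on the right-hand side, and both formal charges are gone. The one group that is changed stands on C2: a cyanomethyl group in one member, a trifluoroacetyl group in the other. On each side it sits directly on an atom whose bonds change, at one end of the double bond on the left and on the ring carbon bonded to C7 on the right.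

Right-hand side less left-hand side, taken between the separate, relaxed molecules of the two sides: that is either member's reaction energy; only the kind of energy changes; level and medium stay B3LYP-D3(BJ)/def2-SVP and the gas phase; which member has the lower, that is the more negative, reaction energy is said only for differences above 1.0 kcal/mol; reactants and products keep the structures optimised at B3LYP-D3(BJ)/def2-SVP, where their harmonic frequencies are computed as well; free energy is meant at 298.15 K, with each molecule as an ideal gas at 1 atm; both reactions join two molecules into one; the entropy lost with the free motion of two molecules enters only the free energy, with a plus sign.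

In electronic energy, -70.5 kcal/mol is computed as the reaction energy of the cyanomethyl member, -69.4 kcal/mol as that of the trifluoroacetyl member; the two differ by 1.1 kcal/mol, with the cyanomethyl member the lower.

Taken in free energy, the reaction energy is -51.6 kcal/mol in the cyanomethyl member's case and -50.4 kcal/mol in the trifluoroacetyl member's: the cyanomethyl member is lower in reaction energy by 1.2 kcal/mol.

The trifluoroacetyl member's reaction energy less the cyanomethyl member's equals the energy of an exchange on paper, in which the trifluoroacetyl member's reaction runs forwards and the cyanomethyl member's backwards.

As the kind of energy changes, the cyanomethyl member's reaction energy shifts by +18.9 kcal/mol, the trifluoroacetyl member's by +19.0 kcal/mol; the difference reads +1.1 kcal/mol in electronic energy and +1.2 kcal/mol in free energy and so changes by 0.1 kcal/mol.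

From 315 reactions of this class 328 pairs were formed and counted: the median shift of a reaction energy is 19.5 kcal/mol in size, the median change of a difference 0.5 kcal/mol; eight in ten differences change by 0.9 kcal/mol or less; 225 pairs can be ranked in electronic energy, and in free energy the ranking is unchanged in 198, reversed in none and lost, as too close, in 27; this pair was itself counted for the class.

For one more pair from the class, the difference in electronic energy serves as the estimate in free energy, to within 0.9 kcal/mol eight times out of ten; the lower member stays the lower in 198 of 225 pairs that can be ranked; one reaction energy alone shifts by 19.5 kcal/mol in the median, at least double the 0.5 kcal/mol of a difference; what is measured is the change of the kind of energy, not the error of the harmonic treatment.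

This pair's own difference changes by 0.1 kcal/mol between the two settings, within the rule's 0.9 kcal/mol; in electronic energy as in free energy, the lower reaction energy belongs to the cyanomethyl member.

How often such an estimate holds was counted on some computed cases of the class; for further cases it may hold less often.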